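`Brc1ccc(-c2cn[c:4]([N:9]=[N+:7]=[N-:8])[n:3]c2)cc1`

An azide group sits on the ring carbon C4 in `Brc1ccc(-c2cn[c:4]([N:9]=[N+:7]=[N-:8])[n:3]c2)cc1>>Brc1ccc(-c2cn[c:4]3[n:9][n:7][n:8][n:3]3c2)cc1`, and the ring nitrogen N3 stands right beside it. The step drawn here, read from left to right, is an azide-tetrazole ring closure.

What is the reactant? It is a pyrimidine. C4 lies between N3 and a second ring nitrogen that bears no label, and it carries the azide chain through N9. N7 is the middle atom of that chain, with a formal positive charge, and N8 is its end, with a formal negative charge. N3 has two neighbours, C4 and a ring carbon bearing hydrogen. Across the ring from C4, a ring carbon carries a phenyl group with bromine at its para position.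

What is the product? It is a fused bicycle: a five-membered ring of four nitrogens and one carbon shares an edge with the six-membered pyrimidine ring. It is drawn with no formal charges.

Which bonds change between the two? N3-N8 forms, and this new bond closes the ring by joining the end of the chain to the ring nitrogen. N3 thereby has a third neighbour, N8. C4-N9 gains double-bond character. The chain atoms N9, N7 and N8 are now ring atoms, with C4 and N3 as the atoms that the two rings share.

A solvent model enters by single points alone, on the geometries optimised in the gas phase; one level serves throughout, B3LYP-D3(BJ)/def2-SVP, and the energies are electronic; as its zero a barrier has the reactant at its lowest located minimum. For this step a barrier of 25.0 kcal/mol in the gas phase stands beside one of 22.9 kcal/mol in a conductor-like polarizable continuum model of acetonitrile: a change of -2.1 kcal/mol. Across the 414 steps counted in this class, the median shift of the barrier is -1.2 kcal/mol; eight of ten lie between -1.8 kcal/mol and -0.5 kcal/mol; this step is one of the counted; it lies below that span. Where a further step of this class comes in, to get the barrier in the conductor-like model of acetonitrile, take 1.2 kcal/mol off the one in the gas phase, the margin being 0.7 kcal/mol (so far does the span reach from its median); the margin takes up the spread of the shift: how near a continuum model comes to a real solvent is another matter; more than half of the median shift is margin here (0.7 kcal/mol of 1.2 kcal/mol): the direction carries to a further step, the size much less so. Taking this step as the case, 25.0 kcal/mol less 1.2 kcal/mol is 23.8 kcal/mol; the barrier computed in the conductor-like model of acetonitrile is 22.9 kcal/mol, so that 0.9 kcal/mol lies between the two, outside the margin; without the 1.2 kcal/mol of the rule the gap is 2.1 kcal/mol.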